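What did the forecaster have to go on? It had the drawn structures, the list of bonds that change, the level and the medium. It had no energy, no length and no bond order from the calculation.

The structures themselves can be read by anyone. The reaction is `C=CC[N+:2](=[CH2:3])[O-:6].CS[C:1]#[C:9]C>>C=CC[N:2]1[CH2:3][C:1](SC)=[C:9](C)[O:6]1`. As for the names used from here on, partner A is `C=CC[N+:2](=[CH2:3])[O-:6]`, which bears N2, C3 and O6, and partner B is `C[C:9]#[C:1]SC`, which bears C1 and C9. In partner A the nitrogen N2 carries a formal positive charge, the oxygen O6 a formal negative one, and C3 is a methylene end joined to N2 by a double bond. In partner B the triple bond lies between C1, which bears the methylthio group, and C9, which bears a methyl group. C3-C1 forms and O6-C9 forms, so a ring closes. The product ring holds five atoms as drawn, and the allyl group stays on nitrogen untouched.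

How high would the barrier be? The forecaster reasoned that the sulfur lone pair would push electron density toward C9 and leave C1 as the electrophilic carbon of the alkyne. It thought of C3 as the electrophilic end of the dipole and of O6 as the nucleophilic end. To the forecaster, joining C3 to C1 was an electronically mismatched pairing. The barrier was therefore expected to lie above that of a well-matched pair of this kind.

How long would the two partial bonds be? The forecaster assumed that a carbon-carbon bond to the nitrone carbon usually runs ahead of the carbon-oxygen bond. C3-C1 should then be the shorter contact at the saddle point, and O6-C9 was expected to be the longer one.

Where on the path would the saddle point sit? The forecaster argued that additions to alkynes release much energy, which should pull the transition state toward the reactant side. It thought that the partial bond lengths it pictured spoke for a later position, and its guess was central.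

Now the calculation, beginning with geometry. At the saddle point the reacting atoms form a ring of five atoms. The optimised structure has C3-C1 at 2.23 Å at the transition state. On this carbon-carbon contact, the forecast of 2.20 Å for C3-C1 is 0.03 Å shorter than the calculated value and counts as a hit.

The other contact comes next. The same structure shows O6-C9 at 2.12 Å. The forecast of 2.35 Å for O6-C9 is 0.23 Å longer than the calculated value. The guess that C3-C1 would be the shorter contact at the saddle point does not hold: O6-C9 is shorter. For scale, the finished ring has C3-C1 at 1.51 Å at the product end of the path and O6-C9 at 1.36 Å.

What does the climb cost? A convention is needed at this point: energies are given in electronic energy at ωB97M-V/def2-TZVP//B3LYP-D3(BJ)/def2-SVP in the gas phase, unless something else is named, and a barrier is counted from the complex of the two partners. A splitting of the energy into parts is available from the other starting point: the 11.9 kcal/mol of electronic energy to distort partner A, the 10.8 kcal/mol of electronic energy to distort partner B and the electronic interaction energy of -17.1 kcal/mol between them add up to the barrier of 5.6 kcal/mol in electronic energy above the separated molecules at B3LYP-D3(BJ)/def2-SVP in the gas phase. From the complex, the calculation finds a barrier of 16.2 kcal/mol in electronic energy above the complex of the two partners at ωB97M-V/def2-TZVP//B3LYP-D3(BJ)/def2-SVP in the gas phase. The blind forecast of 17.0 kcal/mol for the barrier in electronic energy above the complex of the two partners at ωB97M-V/def2-TZVP//B3LYP-D3(BJ)/def2-SVP in the gas phase lies 0.8 kcal/mol over the calculated value and counts as a hit. Beyond the saddle point the ring closure comes with a reaction energy of -47.2 kcal/mol in electronic energy between the minima at the two ends of the path at ωB97M-V/def2-TZVP//B3LYP-D3(BJ)/def2-SVP in the gas phase.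

How far have the bonds come at the top? A word on the quantities: the bond orders are of Wiberg's kind, in the IAO basis and the charges are IAO charges, at B3LYP-D3(BJ)/def2-SVP. The two new contacts carry a bond order of 0.32 for C3-C1 at the transition state and a bond order of 0.30 for O6-C9. The bonds inside the partners stand at a bond order of 1.42 for C3-N2, a bond order of 2.36 for C1-C9 and a bond order of 1.23 for N2-O6. Counted as progress, on average the two forming bonds stand at 30% of their change in bond order. Regarding the position of the saddle point on the path, the blind forecast that the transition state would be central does not hold: the transition state is early.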